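Question: how does the ring opening `C1[C@H:6]([OH:1])[C@@H:2]1[C:4]#[N:8]>>C([CH:6]=[O:1])[CH:2]=[C:4]=[NH:8]` run along its path, where does the transition state lie, and how high is the barrier?

The reactant `[N:8]#[C:4][C@@H:2]1C[C@@H:6]1[OH:1]` is a three-membered carbon ring. C6 carries the hydroxyl group, made of O1 and H1. The neighbouring ring carbon C2 carries the cyano group, made of C4 and N8. The remaining ring member is a methylene group that takes no part. In the product `[NH:8]=[C:4]=[CH:2]C[CH:6]=[O:1]` the ring is open. N8-H1 forms, while O1-H1 breaks and C6-C2 breaks. O1-C6 rises to a double bond, C2-C4 rises to a double bond, and C4-N8 drops to a double bond. The result is an aldehyde at C6 and a chain of two cumulated double bonds running over C2, C4 and N8, with the former H1 now on nitrogen. At the transition state the reacting atoms O1, H1, N8, C4, C2 and C6 form a ring of six atoms.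

From the structures one would expect the hydrogen shift and the ring cleavage to be coupled through one cyclic flow of electrons. The forecaster reasoned that such coupling leaves no room for a plateau, so that the path should run in a single stage. The forecaster argued that opening the small ring and making the carbonyl group should help the reaction, while turning the nitrile into the cumulated system and giving up the oxygen-hydrogen bond should cost energy. It reasoned that these effects would about cancel, so that the transition state should be central. The forecaster thought that the nitrile nitrogen would be a poor place for the hydrogen to arrive and that this would keep the barrier up. The forecaster also thought that the ring bond, already weakened, would keep the barrier from going further up. As to sequence, the forecaster pictured the oxygen-hydrogen bond stretching before the new bond to nitrogen could build strength, so that O1-H1 would change before N8-H1.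

Two conventions are needed for the walk along the path. For the energies, what follows is electronic energy at B3LYP-D3(BJ)/def2-SVP in the gas phase wherever nothing else is named, with each barrier counted from the minimum at the reactant end of the path. For the bonds, by bond order is meant the Wiberg bond order in the IAO basis, by charge the IAO charge.

Look at the start of the stretch, at where H1 stands between O1 and N8 and at the ring bond: at 3% of the stretch of the path in which the bonds change the electronic energy at B3LYP-D3(BJ)/def2-SVP in the gas phase is 5.3 kcal/mol above the minimum at the reactant end of the path, with N8-H1 at 1.92 Å (bond order 0.05), O1-H1 at 0.98 Å (0.80), C6-C2 at 1.56 Å (0.86).

Where is the top? According to the calculation, the transition state comes at 61% of the stretch of the path in which the bonds change. There O1-H1 and N8-H1 are about equally far along at the transition state. On its position, the blind forecast that the transition state would be central holds: judged by how far the bond changes have come, the transition state is central. The climb to it comes out as a 28.3 kcal/mol barrier in electronic energy above the minimum at the reactant end of the path at B3LYP-D3(BJ)/def2-SVP in the gas phase. A second energy on the same geometries gives a 34.5 kcal/mol barrier in electronic energy above the minimum at the reactant end of the path at ωB97M-V/def2-TZVP//B3LYP-D3(BJ)/def2-SVP in the gas phase. The blind forecast of 33.0 kcal/mol for the barrier in electronic energy above the minimum at the reactant end of the path at B3LYP-D3(BJ)/def2-SVP in the gas phase was 4.7 kcal/mol too high.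

Next, how do the two bonds to H1 share the path? The computed path shows that O1-H1 reaches half of its change at 60% of the stretch of the path in which the bonds change, and N8-H1 reaches half of its change at 60% of that stretch. Concerning the sequence, the blind forecast that O1-H1 would change before N8-H1 along the path stays open: the calculation does not settle it. For the ring bond, C6-C2 reaches half of its change at 56% of the stretch of the path in which the bonds change.

As for the form of the path, the blind forecast that the path would run in one stage holds: the path runs in one stage.

What remains is to see the same three distances at the product end of the stretch, where H1 has its new partner and C6 and C2 stand apart: at 98% of the stretch of the path in which the bonds change the electronic energy at B3LYP-D3(BJ)/def2-SVP in the gas phase is 15.0 kcal/mol above the minimum at the reactant end of the path, with N8-H1 at 1.04 Å (bond order 0.84), O1-H1 at 2.16 Å (0.03), C6-C2 at 2.24 Å (0.09).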